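`C/[N:4]=[C:2](\C)[O:6][c:1]1cccc(C(F)F)c1`

A methyl group sits on N4 and a second methyl group on C2 in the reaction `C/[N:4]=[C:2](\C)[O:6][c:1]1cccc(C(F)F)c1>>C[N:4]([C:2](C)=[O:6])[c:1]1cccc(C(F)F)c1`. The reactant is an imidate that holds one six-membered aromatic ring. C2 is joined to N4 by a double bond and to O6 by a single bond, and O6 is bonded to C1, a carbon of that ring. Both ring carbons next to C1 carry hydrogen, and a difluoromethyl group stands on the ring in the meta position to C1. The aryl ring moves from oxygen to nitrogen: C1-N4 forms and C1-O6 breaks. In the same step, C2-N4 drops to a single bond and O6-C2 rises to a double bond. The product is a tertiary amide: N4 now bears three carbon groups, namely the ring, its methyl group and C2, and O6 is a carbonyl oxygen bound to C2 alone. This reaction's class has a card (a summary in numbers, counted over reactions of one class), which rests on 54 reactions of our own computing; each is, as drawn, a Chapman rearrangement; all of them start from an imidate with an aromatic ring on its oxygen and a carbon group on its nitrogen. A barrier counts from the minimum at the reactant end of the path; all energies are electronic, at ωB97M-V/def2-TZVP//B3LYP-D3(BJ)/def2-SVP in the gas phase. 44.4 kcal/mol is the card's median barrier, and 39.5 kcal/mol to 46.8 kcal/mol holds eight of ten of its barriers. Tried on its own members, each left out in turn, the median of the others misses the calculated barrier by 2.8 kcal/mol on the mean; 39% of these estimates lie within two kcal/mol. For this reaction the estimate, the median of the other members, is 44.4 kcal/mol. Computed for this reaction itself, the barrier is 39.5 kcal/mol. Among the card's barriers this one lies at the lower edge of the span that holds eight of ten, within 0.1 kcal/mol of that end. The estimate is 4.9 kcal/mol too high; this miss is larger than the card's mean error, 2.8 kcal/mol. At the saddle point, C1-N4: between 1.80 Å and 1.93 Å in eight of ten of the card's reactions, 1.89 Å by the card's estimate, 1.81 Å in the calculation; C1-O6: between 1.68 Å and 1.82 Å in eight of ten of the card's reactions, 1.78 Å by the card's estimate, 1.68 Å in the calculation.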